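Start with the groups on the reacting atoms in `CC/[CH:6]=[N+:9](/C)[CH2-:7].CO[C:4](C)=[CH2:2]>>CC[C@H:6]1[N:9](C)[CH2:7][C@:4](C)(OC)[CH2:2]1`. As drawn, from left to right, this step is a 1,3-dipolar cycloaddition of an azomethine ylide to an alkene. The ylide is a chain of three atoms: C6, N9 and C7. C6 carries an ethyl group and one hydrogen and is drawn with a double bond to N9. N9 carries a methyl group and the formal positive charge. C7 is a methylene carbon with the formal negative charge. In the alkene, C4 carries a methoxy group and a methyl group, and C2 is a methylene end. Two bonds form: C6-C2 joins the ethyl-bearing carbon of the ylide to the methylene end of the alkene, and C7-C4 joins the methylene carbon of the ylide to the alkene carbon with the methoxy and methyl groups. C6-N9 drops to a single bond, and C2-C4 drops to a single bond. At the saddle point the five reacting atoms form a ring, and the transition state is exo, with the methyl group on C4 as the reference group. New in the product is a neutral five-membered ring of four carbons and one nitrogen, with stereocentres at C6 and C4: C6 now bears C2 beside its ethyl group and hydrogen, and C4 bears C7 beside its methoxy and methyl groups. In this class two molecules meet at the saddle point; its barriers here are measured from the separated molecules, at B3LYP-D3(BJ)/def2-SVP, on that level's own geometries and harmonic frequencies, each gas ideal at 1 atm, 298.15 K. A free energy of activation holds more than the electronic barrier: the changes in zero-point energy and thermal enthalpy, and the entropy change times minus the temperature. The electronic barrier of this step, 5.4 kcal/mol, becomes 20.3 kcal/mol in free energy: the correction amounts to +14.9 kcal/mol. By itself the entropy term is +13.9 kcal/mol: two molecules that moved freely are one unit at the saddle point, and that motion is now vibration. Four in five of 170 counted steps of the class show a correction from +13.3 kcal/mol to +15.2 kcal/mol, median +14.3 kcal/mol; this step's correction lies inside that range. The rule to carry over: electronic barrier plus 14.3 kcal/mol gives the barrier in free energy, within 1.0 kcal/mol for at least four in five counted steps. The rule's answer for this step is 19.7 kcal/mol, the calculated barrier 20.3 kcal/mol; they part by 0.6 kcal/mol: inside the margin.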